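What number is the barrier of this step, when one saddle point can be quoted as several?

The bonds to be broken in `CCOC[C@@:9]1([Cl:6])[N:3]=[N:2]1>>CCOC[C:9][Cl:6].[N:3]#[N:2]` are C9-N3 and C9-N2, and the drawing shows no bond that forms. The reactant holds a three-membered ring. C9 is the one carbon in that ring, and it also carries Cl6 and a carbon chain with an ether oxygen. N3-N2 is drawn double in the ring and triple in the free molecule on the right. On the product side, C9 is left with two neighbours, Cl6 and the chain carbon.

As drawn, from left to right, this step is a loss of dinitrogen from a diazirine to a carbene.

Three questions are open. How high is the saddle point above the reactant? What happens to that height as one kind of energy gives way to the next? From which point is the count taken?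

An energy needs a convention, and here it is this: what follows is electronic energy at ωB97M-V/def2-TZVP on geometries from B3LYP-D3(BJ)/def2-SVP in the gas phase wherever nothing else is named, with each barrier counted from the reactant at its lowest located minimum. On that footing the step has a barrier in electronic energy above the reactant at its lowest located minimum at ωB97M-V/def2-TZVP//B3LYP-D3(BJ)/def2-SVP in the gas phase that comes to 33.9 kcal/mol.

The bare electronic energy is the start of the series. Zero-point energy is the energy of vibration that a molecule retains even in its lowest vibrational state. With that term included, the step has a barrier in electronic energy with zero-point energy above the reactant at its lowest located minimum at ωB97M-V/def2-TZVP//B3LYP-D3(BJ)/def2-SVP in the gas phase that comes to 31.6 kcal/mol. Taken as a shift, going from electronic energy to electronic energy with zero-point energy at B3LYP-D3(BJ)/def2-SVP in the gas phase lowers the barrier, counted from the reactant at its lowest located minimum, by 2.3 kcal/mol.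

Enthalpy is the next kind, and for it the calculation finds a barrier in enthalpy above the reactant at its lowest located minimum at ωB97M-V/def2-TZVP//B3LYP-D3(BJ)/def2-SVP in the gas phase that comes to 31.8 kcal/mol. Taken as a shift, going from electronic energy to enthalpy at B3LYP-D3(BJ)/def2-SVP in the gas phase lowers the barrier, counted from the reactant at its lowest located minimum, by 2.1 kcal/mol.

Free energy comes next, with a barrier in free energy (harmonic, 1 atm) above the reactant at its lowest located minimum at ωB97M-V/def2-TZVP//B3LYP-D3(BJ)/def2-SVP in the gas phase that comes to 31.6 kcal/mol. Its shift is this: going from electronic energy to free energy (harmonic, 1 atm) at B3LYP-D3(BJ)/def2-SVP in the gas phase lowers the barrier, counted from the reactant at its lowest located minimum, by 2.3 kcal/mol.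

The free energy still leaves open how the low modes are treated. The alternative treatment gives a barrier in free energy (low modes after Grimme, 1 atm) above the reactant at its lowest located minimum at ωB97M-V/def2-TZVP//B3LYP-D3(BJ)/def2-SVP in the gas phase that comes to 31.4 kcal/mol. For this treatment, going from electronic energy to free energy (low modes after Grimme, 1 atm) at B3LYP-D3(BJ)/def2-SVP in the gas phase lowers the barrier, counted from the reactant at its lowest located minimum, by 2.5 kcal/mol.

The standard state is the remaining choice. The harmonic treatment then comes to a barrier in free energy (harmonic, 1 M) above the reactant at its lowest located minimum at ωB97M-V/def2-TZVP//B3LYP-D3(BJ)/def2-SVP in the gas phase that comes to 31.6 kcal/mol. The treatment of the low modes named above comes to a barrier in free energy (low modes after Grimme, 1 M) above the reactant at its lowest located minimum at ωB97M-V/def2-TZVP//B3LYP-D3(BJ)/def2-SVP in the gas phase that comes to 31.4 kcal/mol.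

Now the starting point of the count. Every barrier so far shares the zero named at the start. A second starting point is the minimum at the reactant end of the path, and the count from it comes to a barrier in electronic energy above the minimum at the reactant end of the path at ωB97M-V/def2-TZVP//B3LYP-D3(BJ)/def2-SVP in the gas phase that comes to 33.7 kcal/mol.

That leaves the question of where the step leads.

The path ends with a reaction energy in electronic energy between the minima at the two ends of the path at ωB97M-V/def2-TZVP//B3LYP-D3(BJ)/def2-SVP in the gas phase that comes to 5.6 kcal/mol.

The geometry level has a reaction energy in electronic energy between the minima at the two ends of the path at B3LYP-D3(BJ)/def2-SVP in the gas phase that comes to 10.5 kcal/mol.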